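Which bonds have to be made and broken in `C[B:3](C)[C:5](C)(C)[C:4](CC#N)=[O:2]>>C[B:3](C)[O:2][C:4](CC#N)=[C:5](C)C`? B3-O2 has to form, and B3-C5 has to break. As drawn, from left to right, this step is a 1,3-shift of boron from carbon to oxygen in an alpha-boryl ketone.

Start with the reactant, and look at what sits at each reacting atom. What does B3 carry? It has two methyl groups and C5, which gives it three carbon neighbours and no oxygen. And C5? It is a quaternary carbon, bonded to B3, to C4 and to two methyl groups. C4 is the carbonyl carbon, joined to O2 by a double bond. Its remaining substituent is a methylene group that carries the cyano group. O2 has C4 as its sole neighbour.

What is new in the product? B3-O2 is the new bond, and O2 now bridges B3 and C4. C4-O2 drops to a single bond, while C5-C4 rises to a double bond. B3 now bears two methyl groups and O2, with no carbon of the former skeleton attached. C5 now bears two methyl groups and its double bond to C4, which also bears O2 and the methylene group.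

The two barriers are taken from the reactant at its lowest located minimum; one level serves throughout, B3LYP-D3(BJ)/def2-SVP in the gas phase, for geometries and harmonic frequencies too; in this class one molecule passes through the saddle point. The energy that vibrations keep at absolute zero, the zero-point energy, differs between starting point and saddle point: that difference is added to the electronic barrier. The electronic barrier of this step, 14.8 kcal/mol, becomes 14.6 kcal/mol with zero-point energy: the correction amounts to -0.2 kcal/mol. 88 steps of the class are counted: their median correction is -1.4 kcal/mol, and four of five run from -2.0 kcal/mol to -0.1 kcal/mol; this step's correction lies inside that range. Once 1.4 kcal/mol was taken off, the electronic barrier came within the margin, 1.3 kcal/mol, of the barrier with zero-point energy in at least four of five counted steps; estimate a further step likewise. Tried on this step: 14.8 kcal/mol with 1.4 kcal/mol taken off comes to 13.4 kcal/mol; the calculation gives 14.6 kcal/mol: 1.2 kcal/mol off, inside the margin.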